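`C[S:9]Cc1ccoc1.C=CC[CH2:3][Cl:5]`

Let us start with what sits on the two reacting atoms. The sulfur S9 of `CSCc1ccoc1` carries a methyl group and a methylene group, and that methylene leads to a five-membered ring with one oxygen in it. The carbon C3 of `C=CC[CH2:3][Cl:5]` is a methylene end: it carries the chlorine Cl5 and a short chain that ends in a terminal carbon-carbon double bond. Written out with its labels, the step on the board is `C[S:9]Cc1ccoc1.C=CC[CH2:3][Cl:5]>>C=CC[CH2:3][S@@+:9](C)Cc1ccoc1.[Cl-:5]`. Two bonds change here. S9-C3 forms and C3-Cl5 breaks. On the right, the sulfur has three carbon neighbours and a positive formal charge, and the chlorine stands alone as chloride. As drawn, from left to right, this step is a bimolecular alkylation of a sulfide by an alkyl halide to a sulfonium salt.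

Now for the questions. How high is the saddle point between these two sides? Once we have written down a height, which kind of energy are we quoting? Does a zero-point correction move it? Does enthalpy? What does free energy do to it, and does the answer depend on how we treat the soft vibrations or on the standard state? All of these numbers belong to one and the same saddle point, so let us fix our convention before we write any of them: the level is ωB97M-V/def2-TZVP//B3LYP-D3(BJ)/ma-def2-SVP (with p functions on hydrogen) in a conductor-like polarizable continuum model of acetonitrile and the energies are given in electronic energy, unless something else is named; a barrier is counted from the separated molecules; the geometries were optimised in that medium too.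

We begin with the bare electronic energy, where the calculation finds a 22.1 kcal/mol barrier in electronic energy above the separated molecules at ωB97M-V/def2-TZVP//B3LYP-D3(BJ)/ma-def2-SVP (with p functions on hydrogen) in a conductor-like polarizable continuum model of acetonitrile. With the zero-point correction, we write a 22.1 kcal/mol barrier in electronic energy with zero-point energy above the separated molecules at ωB97M-V/def2-TZVP//B3LYP-D3(BJ)/ma-def2-SVP (with p functions on hydrogen) in a conductor-like polarizable continuum model of acetonitrile. Enthalpy comes next, and there we have a 22.4 kcal/mol barrier in enthalpy above the separated molecules at ωB97M-V/def2-TZVP//B3LYP-D3(BJ)/ma-def2-SVP (with p functions on hydrogen) in a conductor-like polarizable continuum model of acetonitrile. Then we turn to free energy with every vibration treated as harmonic, which gives a 33.5 kcal/mol barrier in free energy (harmonic, 1 atm) above the separated molecules at ωB97M-V/def2-TZVP//B3LYP-D3(BJ)/ma-def2-SVP (with p functions on hydrogen) in a conductor-like polarizable continuum model of acetonitrile. Going from electronic energy to free energy (harmonic, 1 atm) at B3LYP-D3(BJ)/ma-def2-SVP (with p functions on hydrogen) in a conductor-like polarizable continuum model of acetonitrile raises the barrier, counted from the separated molecules, by 11.4 kcal/mol.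

What about the soft vibrations? The treatment of low modes after Grimme gives each vibration an entropy between that of a harmonic oscillator and that of a free rotor, closer to the rotor the softer the vibration is, while zero-point energy and enthalpy stay harmonic. With this treatment, the board shows a 34.9 kcal/mol barrier in free energy (low modes after Grimme, 1 atm) above the separated molecules at ωB97M-V/def2-TZVP//B3LYP-D3(BJ)/ma-def2-SVP (with p functions on hydrogen) in a conductor-like polarizable continuum model of acetonitrile.

That leaves the standard state. The harmonic treatment now gives a 31.6 kcal/mol barrier in free energy (harmonic, 1 M) above the separated molecules at ωB97M-V/def2-TZVP//B3LYP-D3(BJ)/ma-def2-SVP (with p functions on hydrogen) in a conductor-like polarizable continuum model of acetonitrile. The treatment after Grimme gives a 33.0 kcal/mol barrier in free energy (low modes after Grimme, 1 M) above the separated molecules at ωB97M-V/def2-TZVP//B3LYP-D3(BJ)/ma-def2-SVP (with p functions on hydrogen) in a conductor-like polarizable continuum model of acetonitrile.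

Where does the step lead? The path ends with a reaction energy of -1.2 kcal/mol in electronic energy between the minima at the two ends of the path at ωB97M-V/def2-TZVP//B3LYP-D3(BJ)/ma-def2-SVP (with p functions on hydrogen) in a conductor-like polarizable continuum model of acetonitrile. We also note a reaction energy of -6.4 kcal/mol in electronic energy between the minima at the two ends of the path at B3LYP-D3(BJ)/ma-def2-SVP (with p functions on hydrogen) in a conductor-like polarizable continuum model of acetonitrile.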